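Three bonds have to change in `CC(C)(c1cccc(F)c1)[C:9]#[CH:6].Cl[B:7](Cl)[Cl:2]>>CC(C)(c1cccc(F)c1)/[C:9](=[CH:6]/[B:7](Cl)Cl)[Cl:2]`: C6-B7 forms, C9-Cl2 forms and B7-Cl2 breaks. C6-C9 is drawn triple on the left and double on the right. As drawn, from left to right, this step is a haloboration of an alkyne, boron and the halogen adding to one side over four centres.

Read the drawing as a bench chemist reads it. The alkyne is terminal: C6 carries the hydrogen, and C9 is attached to a carbon bearing two methyl groups and a ring with a fluorine on it. Boron starts with three chlorines and ends with two, and Cl2 is the one that moves across to C9. C6 keeps its hydrogen and takes the boron.

How high is the climb to the saddle point? Where does the zero go, given that the two molecules can meet before they react? How much does the number move when the same structures go to another method, or when a medium is put around them?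

A number needs a convention, and here energies are given in electronic energy at ωB97M-V/def2-TZVP//B3LYP-D3(BJ)/def2-SVP in the gas phase and a barrier is counted from the separated molecules, unless something else is named. The step carries a barrier of 10.3 kcal/mol at ωB97M-V/def2-TZVP//B3LYP-D3(BJ)/def2-SVP in the gas phase, in electronic energy, above the separated molecules.

The two molecules can also sit together at the reactant end of the path, and that complex is a starting point of its own. From there the step carries a barrier of 15.7 kcal/mol at ωB97M-V/def2-TZVP//B3LYP-D3(BJ)/def2-SVP in the gas phase, in electronic energy, above the complex of the two partners. How far apart do the two zeros lie with the method that built the structures? Counted from the complex of the two partners the barrier in electronic energy at B3LYP-D3(BJ)/def2-SVP in the gas phase is 8.1 kcal/mol higher than counted from the separated molecules. Keep basis-set superposition in mind: with a double-zeta basis, partners that sit close use each other's basis functions, so the complex and the saddle point both come out a few kcal/mol too low relative to the separated molecules.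

Next comes the choice of method. Keeping the structures of the saddle point and of the minima on both sides as B3LYP-D3(BJ)/def2-SVP gave them, the barrier in electronic energy above the separated molecules in the gas phase is 5.5 kcal/mol at B3LYP-D3(BJ)/def2-SVP, 13.3 kcal/mol at M06-2X/def2-TZVP, 6.5 kcal/mol at PBE0-D3(BJ)/def2-TZVP, 12.1 kcal/mol at ωB97X-D/def2-TZVP and 10.3 kcal/mol at ωB97M-V/def2-TZVP. Anyone comparing these wants each gap to the method behind the structures. From B3LYP-D3(BJ)/def2-SVP to M06-2X/def2-TZVP//B3LYP-D3(BJ)/def2-SVP the barrier, counted from the separated molecules, rises by 7.8 kcal/mol; both barriers are in electronic energy in the gas phase. In the same way, from B3LYP-D3(BJ)/def2-SVP to ωB97X-D/def2-TZVP//B3LYP-D3(BJ)/def2-SVP the barrier, counted from the separated molecules, rises by 6.6 kcal/mol; both barriers are in electronic energy in the gas phase.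

Does a medium around the molecules change the count? The calculation tries two media, each with two continuum models. At B3LYP-D3(BJ)/def2-SVP, in electronic energy, a conductor-like polarizable continuum model of toluene in place of the gas phase lowers the barrier, counted from the separated molecules, by 2.9 kcal/mol, and at B3LYP-D3(BJ)/def2-SVP, in electronic energy, the SMD (solvation model based on density) continuum model of toluene in place of the gas phase lowers the barrier, counted from the separated molecules, by 2.5 kcal/mol. The second medium comes next. At B3LYP-D3(BJ)/def2-SVP, in electronic energy, a conductor-like polarizable continuum model of acetonitrile in place of the gas phase lowers the barrier, counted from the separated molecules, by 5.5 kcal/mol, and at B3LYP-D3(BJ)/def2-SVP, in electronic energy, the SMD (solvation model based on density) continuum model of acetonitrile in place of the gas phase lowers the barrier, counted from the separated molecules, by 5.8 kcal/mol.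

That leaves the far end of the path, the alkene with boron on C6 and chlorine on C9. The step ends with a reaction energy of -15.8 kcal/mol at B3LYP-D3(BJ)/def2-SVP in the gas phase, in electronic energy, between the minima at the two ends of the path. The path shows a reaction energy of -14.1 kcal/mol at ωB97M-V/def2-TZVP//B3LYP-D3(BJ)/def2-SVP in the gas phase, in electronic energy, between the minima at the two ends of the path.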